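Looking at `C[C@H:1]1C[C@:6]1(N)[O:9][C:5]#N` next to `C[C@@H:1](C[C:6](N)=[O:9])[C:5]#N`, the forecaster thought at once of a three-membered ring that should open while a cyano group changes its seat. Let us put the drawn facts on the board before we go on with that reasoning. In the reactant C1 and C6 are two corners of a cyclopropane. C1 bears a methyl group. C6 bears an amino group and the oxygen O9, and O9 carries the cyano carbon C5. In the product the ring is gone. Between the two pictures C1-C6 breaks, C5-O9 breaks, and C1-C5 forms. C6-O9 is drawn single in the reactant and rises to a double bond in the product, where C6 is the carbon of an amide. The four reacting atoms C1, C6, O9 and C5 form a ring of four at the saddle point.

Now the reasoning. The forecaster argued that C6 should take on cationic character as the ring bond stretches, supported by its amino group and its oxygen. It reasoned that C1 should take on carbanionic character, and that this would draw the cyano carbon over from the oxygen. The forecaster judged the product to be much the more stable side, which it thought should argue against a product-like transition state. It reasoned, however, that three bonds change at once and that the ring bond would have to stretch considerably before the cyano group could leave. The forecaster concluded that the transition state would be central. It pictured the ring bond as stretched beyond a normal single bond but not broken. It pictured the oxygen-to-cyano bond as clearly elongated as well. For the barrier, the forecaster thought that charge separation without a solvent should cost energy, and that the amino group and the opening of the ring should moderate that cost.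

We turn to the geometry. The calculation gives lengths of 2.05 Å for C1-C6 and 1.38 Å for C5-O9 and 2.14 Å for C1-C5 at the transition state. For the next numbers we need a convention: by bond order is meant the Wiberg bond order in the IAO basis, by charge the IAO charge, at B3LYP-D3(BJ)/def2-SVP on the data set's geometries. At the saddle point the calculation gives a C1-C6 bond order of 0.30 at the transition state, a C1-C5 bond order of 0.33 and a C5-O9 bond order of 0.93. For the bond that is drawn as the new carbonyl it gives a C6-O9 bond order of 1.04. On how much of its change each bond has made: C1-C6 stands at 68% of its change in bond order, and C1-C5 stands at 32% of its change in bond order. For the oxygen-to-cyano bond, C5-O9 stands at 19% of its change in bond order. Over all of them, the three forming and breaking bonds have made 40% of their change in bond order on average. On the ring bond and the new carbon-carbon bond: at the transition state, C1-C5 is less advanced than C1-C6. The charges that the calculation gives are a charge of 0.41 e on C6 at the transition state and a charge of -0.27 e on C1.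

Now we need energies, and a convention for them: barriers are counted from the reactant as the data set optimised it on its own; unless something else is named they are given in electronic energy, in the gas phase, at B3LYP-D3/TZVP. The energies are the RGD1 data set's own, at B3LYP-D3/TZVP; the set assigned the saddle point to this reaction with a trained classifier and reports no path followed from it at a DFT level; bond orders and charges are ours, at B3LYP-D3(BJ)/def2-SVP on the data set's geometries. The data set lists this step in the opposite direction: the side told here as the reactant is the one that it lists as the product, and the barrier told here is counted from the data set's own energies of the saddle point and of that side. The calculation gives a 58.4 kcal/mol barrier in electronic energy at B3LYP-D3/TZVP in the gas phase (above the reactant as the data set optimised it on its own). Between the two sides it gives a reaction energy of -51.4 kcal/mol in electronic energy at B3LYP-D3/TZVP in the gas phase (between the molecules of the two sides, each as the data set optimised it on its own). For the way back it gives a 109.8 kcal/mol reverse barrier in electronic energy at B3LYP-D3/TZVP in the gas phase (above the product as the data set optimised it on its own).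

That leaves the verdicts, item by item. On the ring bond: the blind forecast of 2.20 Å for C1-C6 at the transition state came out 0.15 Å too long, which counts as a hit. On the oxygen-to-cyano bond: the forecast of 1.90 Å for C5-O9 came out 0.52 Å too long. On the look of the saddle point: the blind forecast that the transition state would be central does not hold: the transition state is early. On the height: the blind forecast of 33.0 kcal/mol for the barrier in electronic energy at B3LYP-D3/TZVP in the gas phase (above the reactant as the data set optimised it on its own) came out 25.4 kcal/mol too low.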